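A: Which groups sit next to the metal in this step?

B: Here is the step: `[Au+:5]<-1(<-[C:3](C)#[C:2]1c1c(ccc(-c2oc(nn2)[C@H]2Oc3ccc(F)cc3CC2)c1)[NH2:4])<-[C:1]1N(C(=C(N1C)C)C)C>>[Au:5]([C:2]1c2c(ccc(c2)-c2oc([C@@H]3CCc4c(O3)ccc(c4)F)nn2)[NH2+:4][C:3]=1C)<-[C:1]1N(C)C(C)=C(N1C)C`. The ligands on Au5 at the start include a tetramethyl imidazolylidene carbene. The other group on Au5 is the alkyne C2-C3, with a methyl on C3 and an aryl ring on C2. That ring carries the amino nitrogen N4 on the neighbouring ring carbon and an oxadiazole para to N4, and the oxadiazole bears a fluorinated chroman. The structures and energies were obtained with OrbMol v2, a neural network potential.

A: How do I read the drawing?

B: An arrow in the drawing shows a ligand atom that lends electrons to the metal, and neighbouring carbons with arrows are held side-on as one unit.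

A: And what changes?

B: As drawn, C3-N4 forms while Au5-C3 breaks. The step is the closure of a five-membered ring by a neighbouring heteroatom on a gold-bound alkyne.

A: What about the charge?

B: The system bears a single positive charge overall, and no counterion was included.

A: The forecaster saw the structures, the type of step, the method and a remark on the start, and no number. The forecaster took the carbene for a strong donor that made the gold a milder activator yet helped it slide toward C2, and it pictured that slip as well advanced at the saddle point. It judged N4 a weak nucleophile, its lone pair shared with the ring and drawn further away by the electron-poor oxadiazole. It saw a strained approach, with the alkyne bending inside a rigid framework, while the methyl on C3 hindered a little but helped carry the positive charge building there, and from this it settled on a moderate barrier. For the end of the step it weighed a charged ammonium nitrogen and lost aniline conjugation against a new carbon-nitrogen bond, a strong vinyl gold bond and an indole-like ring, and it let these roughly cancel, leaving the step slightly uphill. From a weak nucleophile and a mildly uphill step it inferred a fairly late saddle point.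

B: And the calculation?

A: C3-N4 runs from 2.32 Å at the transition state to 1.52 Å after the step. For C3-N4 at the saddle the forecast stood at 1.97 Å, 0.35 Å too short. Au5-C3 moves from 2.26 Å through 2.78 Å in the transition structure to 3.08 Å. On Au5-C3 at the transition state the forecaster said 2.62 Å, which is 0.16 Å too short.

B: What happens at the other alkyne carbon?

A: Au5-C2 comes to 2.09 Å in the transition state, against 2.23 Å before the step and 2.05 Å after the step. C2-C3 comes to 1.26 Å at the transition state, against 1.23 Å before the step and 1.33 Å after the step. Before the step the angle Au5-C2-C3 is 76°, at the transition state 110°, after the step 129°. The angle C1-Au5-C2 moves from 173° at the transition state to 177° after the step. OrbMol v2 was fitted to ωB97M-V/def2-TZVPD; a small network taught at that level on similar steps corrected the electronic energies.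

B: Now the energies.

A: Values are gas-phase electronic energy, counted from the starting minimum. The step has an activation barrier of 17.2 kcal/mol. One initial conformer underlies the barrier. On the barrier the forecaster gave 17.0 kcal/mol, which is 0.2 kcal/mol too low.

B: And the end of the step?

A: The second minimum sits 2.6 kcal/mol below the first. The profile also holds a barrier that comes to 19.8 kcal/mol for the way back. The guess for end minus start, 3.0 kcal/mol, came out 5.6 kcal/mol too high. Zero-point energy is left out of the electronic energies.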